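`C/[CH:7]=[N+:1](/C)[O-:8].CC(=O)[C:2]#[CH:9]`

Five atoms make up the ring in which everything happens here: C7, N1 and O8 from `C/[CH:7]=[N+:1](/C)[O-:8]`, and C2 and C9 from `CC(=O)[C:2]#[CH:9]`. The three-atom partner carries a positive formal charge on N1 and a negative one on O8, with a methyl group on C7 and another on N1. The alkyne has its acetyl group on C2, while C9 bears only a hydrogen. The product is `CC(=O)[C:2]1=[CH:9][C@@H:7](C)[N:1](C)[O:8]1`, a five-membered heterocycle with the acetyl group on the carbon next to the ring oxygen.

Reading the drawn structures side by side gives the list of changes. C7-C9 forms and O8-C2 forms, and these two new bonds close the ring. C7-N1 drops to a single bond. C9-C2, the triple bond of the alkyne, ends up as the double bond of the ring.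

That leaves the things a drawing does not tell. Do the carbon-carbon and the carbon-oxygen bond close in step, or one after the other? Where on the way does the energy top out, and how high is the top?

Two conventions are needed to follow the path: the level is B3LYP-D3(BJ)/def2-SVP in the gas phase and the energies are given in electronic energy, unless something else is named; a barrier is counted from the complex of the two partners; and the bond orders are of Wiberg's kind, in the IAO basis.

The place to look is the pair of gaps across which the two partners meet, one at the carbon end of the three-atom unit and one at its oxygen end. On the way up, at 24% of the stretch of the path in which the bonds change the electronic energy at B3LYP-D3(BJ)/def2-SVP in the gas phase is 12.4 kcal/mol above the complex of the two partners, with C7-C9 at 2.24 Å (bond order 0.24), O8-C2 at 2.40 Å (0.14).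

The top of the profile comes next, and the calculation places it as follows: the transition state comes at 35% of the stretch of the path in which the bonds change. The climb to it comes out as a barrier of 13.9 kcal/mol in electronic energy above the complex of the two partners at B3LYP-D3(BJ)/def2-SVP in the gas phase. A single-point energy on the same geometries yields a barrier of 17.9 kcal/mol in electronic energy above the complex of the two partners at ωB97M-V/def2-TZVP//B3LYP-D3(BJ)/def2-SVP in the gas phase.

Beyond the top the same two gaps are worth a second look, now with the ring on its way to closing. On that side of the path, at 51% of the stretch of the path in which the bonds change the electronic energy at B3LYP-D3(BJ)/def2-SVP in the gas phase is 9.2 kcal/mol above the complex of the two partners, with C7-C9 at 1.79 Å (bond order 0.70), O8-C2 at 2.19 Å (0.37).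

What remains is the matter of sequence between the two ring-closing bonds, and the computed bond orders settle it: along the path C7-C9 changes before O8-C2.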